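I start with the drawing, as I do with any reaction I am asked to run. The alkyne partner is `FC(F)(F)C[C:3]#[CH:4]`. Its terminal carbon, C4, carries one hydrogen and nothing else. Its inner carbon, C3, carries a methylene group, and that methylene carries the trifluoromethyl group. Neither alkyne carbon bears the trifluoromethyl group itself. The boron partner is `C1CO[BH:6]O1`. B6 is bonded to two ring oxygens and to H6, and the two oxygens are tied back to each other by a two-carbon bridge. H6 is the hydrogen that has to move.

Written as one line, the step is `FC(F)(F)C[C:3]#[CH:4].C1CO[BH:6]O1>>FC(F)(F)C[C:3](=[CH2:4])[B:6]1OCCO1`. As drawn, from left to right, this step is a hydroboration of an alkyne by a free monomeric borane, boron and hydrogen adding to one side over four centres.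

The drawing tells me what must change. C3-B6 forms, C4-H6 forms and B6-H6 breaks. So boron ends up on the inner carbon C3, next to the methylene group, and H6 ends up on the terminal carbon C4, which then carries two hydrogens. C3-C4 is drawn triple on the left and double on the right. The boron ring and the trifluoromethyl group are drawn alike on both sides.

The drawing stops there, and for heights and distances I turn to the calculation. Unless something else is named, an energy here is an electronic energy at B3LYP-D3(BJ)/def2-SVP in the gas phase and a barrier is counted from the complex of the two partners. Bond orders are Wiberg bond orders in the IAO basis.

What lengths and bond orders do C3-B6, C4-H6 and B6-H6 have on the climb? 50% of the way along the stretch of the path in which the bonds change, the electronic energy at B3LYP-D3(BJ)/def2-SVP in the gas phase lies 36.4 kcal/mol above the complex of the two partners; C3-B6 measures 1.79 Å (bond order 0.47), C4-H6 measures 1.76 Å (0.13), B6-H6 measures 1.26 Å (0.70). Where does the transition state lie? The transition state is reached at 53% of the stretch of the path in which the bonds change. How high is it? The pass comes out as a barrier of 36.8 kcal/mol above the complex of the two partners, in electronic energy at B3LYP-D3(BJ)/def2-SVP in the gas phase, next to a barrier of 37.1 kcal/mol above the complex of the two partners, in electronic energy at ωB97M-V/def2-TZVP//B3LYP-D3(BJ)/def2-SVP in the gas phase. Does that make the transition state early or late? Early or late is judged here by the bond orders: on average the three forming and breaking bonds have come 35% of their way at the transition state (early under 40%, late over 60%), which makes it early; the place on the way, in per cent of the stretch, is a second measure. Along the path the bonds change in one stage.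

H6 is the atom to watch from here, on its way from B6 to C4. How do C3-B6, C4-H6 and B6-H6 stand on the far side of the pass? 97% of the way along the stretch of the path in which the bonds change, the electronic energy at B3LYP-D3(BJ)/def2-SVP in the gas phase lies 5.7 kcal/mol below the complex of the two partners; C3-B6 measures 1.50 Å (bond order 0.90), C4-H6 measures 1.11 Å (0.90), B6-H6 measures 2.00 Å (0.04). The path goes on beyond the point at 97% of that stretch: the energy there is still 41.5 kcal/mol above the minimum at the product end of the path. The calculation gives a -47.2 kcal/mol reaction energy between the minima at the two ends of the path, in electronic energy at B3LYP-D3(BJ)/def2-SVP in the gas phase.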